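The drawing comes first: `C/[N:8]=[CH:5]/[C:7](Br)=[CH:3]\[O:6][SiH:1](C)C>>C[N:8](/[CH:5]=[C:7](/Br)[CH:3]=[O:6])[SiH:1](C)C`. As drawn, from left to right, this step is a 1,5-shift of a silyl group from oxygen to nitrogen. The first thought on seeing it would be that silicon should swing over from O6 to N8 while the double bonds should shift the opposite way.

On the left Si1 sits on O6, and a chain of three carbons, C3, C7 and C5, leads to the imine nitrogen N8. On the right Si1 sits on N8, and O6 ends an aldehyde group. N8-Si1 forms and O6-Si1 breaks. Along the chain C3-O6 rises to a double bond, C7-C3 drops to a single bond, C5-C7 rises to a double bond and N8-C5 drops to a single bond. The bromine stays on C7, and the methyl groups stay where they are.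

The forecaster pictured a ring running through the chain at the saddle point, with silicon bound partly to both oxygen and nitrogen. The forecaster judged that silicon would tolerate such a hypervalent arrangement readily. The forecaster argued that the shift should run as one concerted motion. The forecaster thought that giving up a strong silicon-oxygen bond for a weaker silicon-nitrogen bond would work against the shift. The forecaster reasoned that the help silicon finds in binding two partners would work for the shift, and that the conjugated path would keep the two heteroatoms close. The forecaster assumed that the bromine and the methyl groups would stand aside as spectators. Those opposing effects were what should fix the height of the barrier. The forecaster reasoned that both partial bonds should be clearly stretched, and that the saddle point should stand central. The forecaster expected the silicon-nitrogen distance to be the greater of the two, with nitrogen taken to be the larger and softer partner.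

How high is the climb? The setting, unless another is named: electronic energy, ωB97M-V/def2-TZVP//B3LYP-D3(BJ)/def2-SVP, the gas phase, with a barrier measured from the reactant at its lowest located minimum. For this step the calculation gives a barrier of 5.0 kcal/mol at ωB97M-V/def2-TZVP//B3LYP-D3(BJ)/def2-SVP in the gas phase, in electronic energy, above the reactant at its lowest located minimum. The blind forecast of 24.0 kcal/mol for the barrier in electronic energy above the reactant at its lowest located minimum at ωB97M-V/def2-TZVP//B3LYP-D3(BJ)/def2-SVP in the gas phase lies 19.0 kcal/mol over the calculated value. Next comes a 0.6 kcal/mol reaction energy at ωB97M-V/def2-TZVP//B3LYP-D3(BJ)/def2-SVP in the gas phase, in electronic energy, between the reactant and the product, each at its lowest located minimum.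

What do the two bonds to silicon look like at the top? The optimised structure there has a single imaginary frequency of 108i cm-1. On the oxygen side the path starts with O6-Si1 measuring 1.72 Å at the reactant end of the path and passes through O6-Si1 measuring 1.87 Å at the transition state. The forecast of 2.05 Å for O6-Si1 is 0.18 Å longer than the calculated value. On the nitrogen side the path ends with N8-Si1 measuring 1.84 Å at the product end of the path and passes through N8-Si1 measuring 2.06 Å at the transition state. For that bond, the forecast of 2.15 Å for N8-Si1 is 0.09 Å longer than the calculated value and counts as a hit.

And the atoms around silicon? The charges are IAO charges and the bond orders are of Wiberg's kind, in the IAO basis, at B3LYP-D3(BJ)/def2-SVP. Silicon carries 1.15 e on Si1 at the reactant end of the path and 1.09 e on Si1 at the transition state. The oxygen atom carries -0.53 e on O6 at the reactant end of the path and -0.48 e on O6 at the transition state. The nitrogen atom carries -0.27 e on N8 at the reactant end of the path and -0.26 e on N8 at the transition state.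

The bonds at the top can now be read one by one. Silicon is held by an N8-Si1 bond order of 0.47 and an O6-Si1 bond order of 0.49. The chain carries a C5-C7 bond order of 1.25 and a C3-O6 bond order of 1.34. It also carries an N8-C5 bond order of 1.62 and a C7-C3 bond order of 1.46.

How far has each bond to silicon come? N8-Si1 has covered 60% of the way to its product bond order, and O6-Si1 has covered 34% of the way to its product bond order. N8-Si1 is further along than O6-Si1 at the transition state. Turning to the motion across the top, N8-Si1 makes up 63% of the stretching of the two forming and breaking bonds in the imaginary mode, and O6-Si1 makes up 37% of the stretching of the two forming and breaking bonds in the imaginary mode. On average the two forming and breaking bonds stand at 47% of their change in bond order at the transition state, with a synchronicity of 0.73 at the transition state. The blind forecast that the transition state would be central holds: the saddle point is central.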